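Let us begin with what the forecaster could see and what was kept from it. It saw the two drawn reactants, the product, the list of bonds that change, and the method to be used. It saw nothing of any energy, length or bond order from the calculation. We put the same drawing on the board: `C[N-:2][N+:5]#[C:7]c1ccc([N+](=O)[O-])cc1.[CH:6]#[CH:1]>>C[n:2]1[n:5][c:7](-c2ccc([N+](=O)[O-])cc2)[cH:6][cH:1]1`. To fix names, partner A is `C[N-:2][N+:5]#[C:7]c1ccc([N+](=O)[O-])cc1`, which bears N2, N5 and C7, and partner B is `[CH:6]#[CH:1]`, which bears C1 and C6. In partner A the atoms N2, N5 and C7 stand in a row; N2 carries a methyl group and a formal negative charge, N5 a formal positive charge, and C7 carries the nitrophenyl ring. Partner B is nothing but two carbon atoms, each with one hydrogen, joined by a triple bond. In the product `C[n:2]1[cH:1][cH:6][c:7](-c2ccc([N+](=O)[O-])cc2)[n:5]1` these five atoms make up a five-membered ring. C7-C6 forms and N2-C1 forms, one new bond at each end of the row of three.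

Now the reasoning from the structures alone. The forecaster pictured both new bonds being made in one step, and it thought that the cost would mainly be that of bending the two linear partners toward the shape of the ring. It reasoned that a dipole of this kind should bend easily and should react quickly with a plain alkyne, so the barrier was expected to be low. It thought that the nitro group would pull electron density out of the dipole through the aryl ring, and that this would temper the reactivity somewhat. The methyl group on N2 was expected to count for next to nothing electronically. On the geometry, the forecaster argued that the aryl group on C7 would have to turn out of the way of the incoming alkyne, so the contact at the carbon end should stay the longer of the two. The nitrogen end was expected to close in more tightly. With both contacts still long, the dipole expected to be only slightly bent, and a great release of energy expected further on, the forecaster concluded that the transition state should lie early.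

We turn to the optimised saddle point and take the carbon end of partner A. There we find C7-C6 measuring 2.34 Å at the transition state, and the forecast of 2.30 Å for C7-C6 came out 0.04 Å too short, which counts as a hit. For scale, the same pair of atoms ends up with C7-C6 measuring 1.42 Å at the product end of the path. At the nitrogen end, the saddle point has N2-C1 measuring 2.46 Å at the transition state. On that distance, the forecast of 2.18 Å for N2-C1 came out 0.28 Å too short. The guess that the carbon end would keep the longer contact did not hold: the longer contact is the one at the nitrogen end. The ring bond that comes of it shows N2-C1 measuring 1.36 Å at the product end of the path.

Lengths are one way of asking how much bond is there; bond orders are another. A word on conventions before we use them: the bond orders are of Wiberg's kind, in the IAO basis and the charges are IAO charges, at B3LYP-D3(BJ)/def2-SVP. With that settled, the bond order of C7-C6 at the transition state, 0.21, and that of N2-C1, 0.18, are about the same. Set against what each bond still has to become, C7-C6 has made 16% of its change in bond order at the transition state, and N2-C1 has made 13% of its change in bond order. The multiple bonds inside the two partners can be asked the same question. The calculation assigns a bond order of 2.03 for C7-N5 and a bond order of 2.73 for C6-C1. As to where on the path this structure stands, the blind forecast that the transition state would be early holds: this is an early transition state.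

What remains is the height of the climb and what lies beyond it. First the bookkeeping: barriers are counted from the separated molecules; unless something else is named they are given in electronic energy, in the gas phase, at M06-2X/def2-TZVP//B3LYP-D3(BJ)/def2-SVP. Across the whole step we have a reaction energy in electronic energy between the separate, relaxed molecules of the two sides at M06-2X/def2-TZVP//B3LYP-D3(BJ)/def2-SVP in the gas phase that comes to -114.3 kcal/mol. For the saddle point itself the calculation yields an 8.5 kcal/mol barrier in electronic energy above the separated molecules at M06-2X/def2-TZVP//B3LYP-D3(BJ)/def2-SVP in the gas phase. The blind forecast of 13.0 kcal/mol for the barrier in electronic energy above the separated molecules at M06-2X/def2-TZVP//B3LYP-D3(BJ)/def2-SVP in the gas phase came out 4.5 kcal/mol too high.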